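In the reaction as drawn, `COC(=O)[C:5]#[N+:6][N-:8]C.N#C/[CH:9]=[CH:2]\C#N>>COC(=O)[C:5]1=[N:6][N:8](C)[C@@H:2](C#N)[C@H:9]1C#N`, an ester group sits on C5 and a methyl group on N8 of the first molecule, while C9 and C2 of the second each carry a cyano group and a hydrogen. The step drawn here, read from left to right, is a 1,3-dipolar cycloaddition of a nitrile imine to an alkene. The nitrile imine is an open chain of C5, N6 and N8, with a formal positive charge on N6 and a formal negative charge on N8. C5 has two neighbours, N6 and the ester carbon; N8 has two, N6 and the methyl carbon. The alkene has its two cyano groups cis across the double bond between C9 and C2. The product is one neutral molecule with a ring of five atoms, in the sequence C5, N6, N8, C2, C9. C5-C9 and N8-C2 are the new bonds. C9-C2 drops to a single bond. The triple bond C5-N6 of the nitrile imine is a double bond in the product. N8 has three neighbours on the product side, and the formal charges are gone. C2 and C9 are both drawn as stereocentres.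

The comparison is of electronic energies in the gas phase; the geometries come from B3LYP-D3(BJ)/def2-SVP and stay the same at both levels; each reaction energy is taken between the separate, relaxed molecules of the two sides. This step's reaction energy is -61.5 kcal/mol at M06-2X/def2-TZVP and -65.8 kcal/mol at ωB97M-V/def2-TZVP; the shift is -4.3 kcal/mol. In this class, with 323 steps counted, the median shift is -3.4 kcal/mol, with eight of ten between -4.1 kcal/mol and -2.9 kcal/mol; this step, one of those counted, lies under that span. With a further step of this class in hand, take 3.4 kcal/mol off its reaction energy at M06-2X/def2-TZVP to estimate the one at ωB97M-V/def2-TZVP; the margin is 0.7 kcal/mol, that span's farthest reach from its median; the margin tells how well the one level can stand in for the other in this class, not how accurate either is. Applied to this step, the rule turns -61.5 kcal/mol into -64.9 kcal/mol (less 3.4 kcal/mol); the calculation at ωB97M-V/def2-TZVP has -65.8 kcal/mol, 0.9 kcal/mol away, outside the margin.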